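The bonds that have to be made in `C[C:9](=[CH2:4])[C:6](Cl)=[CH2:2].c1coc([CH:1]=[O:3])n1>>C[C:9]1=[C:6](Cl)[CH2:2][O:3][C@@H:1](c2ncco2)[CH2:4]1` are C4-C1 and C2-O3. The drawing shows no bond that breaks outright. C1-O3 drops to a single bond, C4-C9 drops to a single bond, C6-C2 drops to a single bond, and C9-C6 rises to a double bond.

As drawn, from left to right, this step is a hetero-Diels-Alder reaction of a diene with a heterodienophile.

What do the two sides look like? In the diene `[CH2:4]=[C:9](C)[C:6](=[CH2:2])Cl`, C9 carries the methyl group and C6 carries the chlorine. In the heterodienophile `[O:3]=[CH:1]c1ncco1`, C1 carries the five-membered ring and is double-bonded to O3. The product `C[C:9]1=[C:6](Cl)[CH2:2][O:3][C@@H:1](c2ncco2)[CH2:4]1` holds a six-membered ring that runs through C1, O3, C2, C6, C9 and C4 and back to C1.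

Where does the path between them pass? The saddle point and the minima on both sides were optimised at B3LYP-D3(BJ)/def2-SVP, and the saddle point is endo, with the reacting atoms in a ring of six atoms. Every other level in this text is a single point on those geometries.

How high is that saddle point, and how much energy separates the two sides? Unless something else is named, an energy here is an electronic energy at B3LYP-D3(BJ)/def2-SVP in the gas phase and a barrier is counted from the separated molecules. The reaction has to pass a barrier that comes to 16.2 kcal/mol above the separated molecules, in electronic energy at B3LYP-D3(BJ)/def2-SVP in the gas phase. The two sides are linked by a reaction energy of -29.7 kcal/mol between the separate, relaxed molecules of the two sides, in electronic energy at B3LYP-D3(BJ)/def2-SVP in the gas phase.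

What happens to these numbers when only the basis set changes? The step now has a barrier that comes to 20.3 kcal/mol above the separated molecules, in electronic energy at B3LYP-D3(BJ)/def2-TZVP//B3LYP-D3(BJ)/def2-SVP in the gas phase. On those geometries, the two sides are linked by a reaction energy of -22.3 kcal/mol between the separate, relaxed molecules of the two sides, in electronic energy at B3LYP-D3(BJ)/def2-TZVP//B3LYP-D3(BJ)/def2-SVP in the gas phase. Set against B3LYP-D3(BJ)/def2-SVP, B3LYP-D3(BJ)/def2-TZVP//B3LYP-D3(BJ)/def2-SVP raises the barrier, counted from the separated molecules, by 4.1 kcal/mol; both barriers are in electronic energy in the gas phase.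

And with another functional on the original basis set? The same saddle point now stands for a barrier that comes to 14.1 kcal/mol above the separated molecules, in electronic energy at PBE0-D3(BJ)/def2-SVP//B3LYP-D3(BJ)/def2-SVP in the gas phase. The two sides are linked by a reaction energy of -38.7 kcal/mol between the separate, relaxed molecules of the two sides, in electronic energy at PBE0-D3(BJ)/def2-SVP//B3LYP-D3(BJ)/def2-SVP in the gas phase. Set against B3LYP-D3(BJ)/def2-SVP, PBE0-D3(BJ)/def2-SVP//B3LYP-D3(BJ)/def2-SVP lowers the barrier, counted from the separated molecules, by 2.1 kcal/mol; both barriers are in electronic energy in the gas phase.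

What does that functional give once the basis set changes as well? The step has a barrier that comes to 17.2 kcal/mol above the separated molecules, in electronic energy at PBE0-D3(BJ)/def2-TZVP//B3LYP-D3(BJ)/def2-SVP in the gas phase. Its two sides are linked by a reaction energy of -32.7 kcal/mol between the separate, relaxed molecules of the two sides, in electronic energy at PBE0-D3(BJ)/def2-TZVP//B3LYP-D3(BJ)/def2-SVP in the gas phase. Set against B3LYP-D3(BJ)/def2-SVP, PBE0-D3(BJ)/def2-TZVP//B3LYP-D3(BJ)/def2-SVP moves the barrier, counted from the separated molecules, by 1.0 kcal/mol: the two values count as about the same; both barriers are in electronic energy in the gas phase.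

One functional remains, and how does the step look there? The saddle point now stands for a barrier that comes to 21.3 kcal/mol above the separated molecules, in electronic energy at ωB97M-V/def2-TZVP//B3LYP-D3(BJ)/def2-SVP in the gas phase. The two sides are linked by a reaction energy of -30.8 kcal/mol between the separate, relaxed molecules of the two sides, in electronic energy at ωB97M-V/def2-TZVP//B3LYP-D3(BJ)/def2-SVP in the gas phase. Set against B3LYP-D3(BJ)/def2-SVP, ωB97M-V/def2-TZVP//B3LYP-D3(BJ)/def2-SVP raises the barrier, counted from the separated molecules, by 5.1 kcal/mol; both barriers are in electronic energy in the gas phase.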